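`C=CC[N+:5](=[CH2:3])[O-:2].O=C(C(F)(F)F)[CH:6]=[CH2:9]`

Two bonds have to be made. C3-C6 forms between the methylene carbon C3 of `C=CC[N+:5](=[CH2:3])[O-:2]` and the substituted alkene carbon C6 of `O=C(C(F)(F)F)[CH:6]=[CH2:9]`. O2-C9 forms between the oxide oxygen O2 and the terminal methylene carbon C9. In the same step C3-N5 drops to a single bond, and C6-C9 drops to a single bond.

The atoms that do the work are easy to pick out of the drawings. In the nitrone N5 carries a formal positive charge, O2 a formal negative one, and the allyl group hangs on N5 as a bystander. In the enone C6 bears the trifluoroacetyl group and C9 bears only hydrogens. The product `C=CC[N:5]1[CH2:3][C@@H:6](C(=O)C(F)(F)F)[CH2:9][O:2]1` contains a ring made of O2, N5, C3, C6 and C9, with the allyl group still on N5 and the trifluoroacetyl group on C6, now a stereocentre. At the saddle point the reacting atoms form a ring of five atoms, and the arrangement is exo, with the enone s-cis.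

Several things remain open. How many stages does the path have? Where on it does the transition state lie? How long are the two new bonds there, and how high is the barrier? Where do the atoms stand near the product end?

Two conventions come ahead of any answer. On bonding, by bond order is meant the Wiberg bond order in the IAO basis. On energies, what follows is electronic energy at B3LYP-D3(BJ)/def2-SVP in the gas phase wherever nothing else is named, with each barrier counted from the complex of the two partners.

The number of stages is taken up at once: along the path the bonds change in one stage.

Now for the place of the saddle point. According to the calculation, the transition state lies at 49% of the stretch of the path in which the bonds change. By another yardstick, judged by how far the bond changes have come, the transition state is early.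

What does the five-atom ring look like at that place? The things to look at are the two gaps, C3 to C6 and O2 to C9, and the bond orders that go with them. The computed path shows that at 49% of the stretch of the path in which the bonds change the electronic energy at B3LYP-D3(BJ)/def2-SVP in the gas phase is 7.3 kcal/mol above the complex of the two partners, with C3-C6 at 2.36 Å (bond order 0.28), O2-C9 at 1.86 Å (0.51).

How far along does each new bond pass the middle of its own change? For the carbon-carbon bond, C3-C6 reaches half of its change at 67% of the stretch of the path in which the bonds change. For the carbon-oxygen bond, O2-C9 reaches half of its change at 49% of that stretch.

How high is the climb, then? The optimised saddle point corresponds to a 7.3 kcal/mol barrier in electronic energy above the complex of the two partners at B3LYP-D3(BJ)/def2-SVP in the gas phase. A single-point energy on the same geometries gives an 8.4 kcal/mol barrier in electronic energy above the complex of the two partners at ωB97M-V/def2-TZVP//B3LYP-D3(BJ)/def2-SVP in the gas phase.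

What is left is the product end of the path. The same two distances are worth watching there, along with the energy relative to the complex. Close to the end of the stretch, at 97% of the stretch of the path in which the bonds change the electronic energy at B3LYP-D3(BJ)/def2-SVP in the gas phase is 15.0 kcal/mol below the complex of the two partners, with C3-C6 at 1.71 Å (bond order 0.84), O2-C9 at 1.47 Å (0.92).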